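Start with what the forecaster could see, and what it could not see. It had the two drawn structures, `C=[C:9](C/[CH:8]=[CH:3]/N)[NH:2]N` and `C=C1CC1C(N)NN`, the list of bonds that change, and the question. It had no energy, no length and no bond order.

What do the drawings say to you? N2 is the inner nitrogen of the hydrazino group, and in the reactant it is attached to C9. C9 also carries a terminal methylene group and a methylene link that leads to C8. C8 is double-bonded to C3, and C3 bears the amino group. In the product C9-C8 forms, which closes a three-membered carbon ring. N2-C9 breaks and N2-C3 forms, so C3 ends up with two nitrogen substituents. Written with its labels, the step is `C=[C:9](C/[CH:8]=[CH:3]/N)[NH:2]N>>C=[C:9]1C[CH:8]1[CH:3](N)[NH:2]N`. The reacting atoms C9, C8, C3 and N2 form a ring of four atoms at the transition state.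

How did the forecaster get from there to its guesses? The forecaster reasoned that the methylene link insulates the two double bonds from one another, so that the electrons would have no continuous path to flow along. It thought the amino group should help C8 to attack C9, and that the same group should steady positive character at C3 and draw N2 across. The forecaster judged the neutral hydrazino group to be a poor leaving group, and it expected the small ring to add its own cost at the saddle point. The forecaster concluded that the barrier should be large. It pictured N2 roughly midway between its old and its new carbon, with both of its bonds expected to be long. The forecaster argued that these costs would have to be paid before the new bond to nitrogen could pay anything back, so it guessed a central transition state.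

Now the calculation, beginning with geometry. Where does N2 sit at the saddle point? The optimised structure has N2-C3 measuring 1.57 Å at the transition state. The forecast of 2.05 Å for N2-C3 was 0.48 Å too long. The old bond comes next, with N2-C9 measuring 1.62 Å. For that bond, the forecast of 1.95 Å for N2-C9 was 0.33 Å too long. The closing ring bond appears as C9-C8 measuring 1.78 Å.

How high is the climb? A convention is needed before any energy: the level is M06-2X/def2-TZVP//B3LYP-D3(BJ)/def2-SVP in the gas phase and the energies are given in electronic energy, unless something else is named; a barrier is counted from the minimum at the reactant end of the path. In the calculation, on the geometries optimised at B3LYP-D3(BJ)/def2-SVP, the saddle point's and those of the minima on both sides, the barrier in electronic energy above the minimum at the reactant end of the path in the gas phase comes to 77.9 kcal/mol at B3LYP-D3(BJ)/def2-SVP, 75.4 kcal/mol at ωB97M-V/def2-TZVP and 76.1 kcal/mol at M06-2X/def2-TZVP. The blind forecast of 55.0 kcal/mol for the barrier in electronic energy above the minimum at the reactant end of the path at M06-2X/def2-TZVP//B3LYP-D3(BJ)/def2-SVP in the gas phase was 21.1 kcal/mol too low.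

How far have the bonds come at the top? One more convention: bond orders are Wiberg bond orders in the IAO basis and charges are IAO charges, at B3LYP-D3(BJ)/def2-SVP. Bond by bond, N2-C3 has covered 82% of the way to its product bond order at the transition state, and C9-C8 has covered 60% of the way to its product bond order. For the breaking bond, N2-C9 has covered 37% of the way to its product bond order. Over the set, the three forming and breaking bonds have made 60% of their change in bond order on average. As to the place of the saddle point on the path, the blind forecast that the transition state would be central holds: this is a central transition state.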